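Which groups sit on the reacting atoms? The step is drawn as `CC(=O)[C:9]#[N+:3][O-:8].COC(=O)C[C:1]#[C:6]C>>COC(=O)C[c:1]1[c:9](C(C)=O)[n:3][o:8][c:6]1C`. The step drawn here, read from left to right, is a 1,3-dipolar cycloaddition of a nitrile oxide to an alkyne.

What stands on the left? There are two molecules. One, `CC(=O)[C:9]#[N+:3][O-:8]`, is a nitrile oxide. In it C9 is triply bonded to N3, N3 carries the positive formal charge, and O8, bonded to N3, carries the negative one. An acetyl group sits on C9. The other, `C[C:6]#[C:1]CC(=O)OC`, is an alkyne, with C1 and C6 as its two triply bonded carbons. C6 bears a methyl group. C1 bears a methylene group, and that methylene group carries the ester group.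

What stands on the right? The product, `COC(=O)C[c:1]1[c:9](C(C)=O)[n:3][o:8][c:6]1C`, is a single molecule, an isoxazole, and it has no formal charges. Its five-membered ring holds C1, C9, N3, O8 and C6.

Which bonds are new, and which are gone? Two bonds form: C9-C1 and O8-C6. No link between labelled atoms is gone from the drawing. The triple bonds C9-N3 and C1-C6 each stand as a double bond in the ring.

All energies are electronic energies in the gas phase; reaction energies are differences between the separate, relaxed molecules of the two sides; the geometries come from B3LYP-D3(BJ)/def2-SVP and stay the same at both levels. For this step the calculation gives a reaction energy of -87.0 kcal/mol at B3LYP-D3(BJ)/def2-SVP and of -91.1 kcal/mol at ωB97M-V/def2-TZVP; that is a shift of -4.1 kcal/mol. Among the 231 steps counted for this class, the median shift is -3.5 kcal/mol and eight of ten fall between -4.5 kcal/mol and -2.6 kcal/mol; this step is among those counted and lies inside that span. For a further step in this class, the estimate of the reaction energy at ωB97M-V/def2-TZVP is the value at B3LYP-D3(BJ)/def2-SVP less 3.5 kcal/mol; 1.0 kcal/mol is the margin, that span's farthest reach from its median; the margin is on the shift between the two levels alone, not on how accurate either level is. Worked on this step, -87.0 kcal/mol less 3.5 kcal/mol makes -90.5 kcal/mol; the calculation at ωB97M-V/def2-TZVP has -91.1 kcal/mol, a gap of 0.6 kcal/mol, inside the margin.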